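What can be read off the drawing alone? The first partner is `CCCN`, with labels `C[CH2:3][CH2:8]N`. C8 carries the amino group and the hydrogen H8. Its neighbour C3 carries a methyl group and the hydrogen H3. The second partner is `[H]/N=N/N`, with labels `[H]/[N:5]=[N:4]/N`. N4 bears an amino group, N5 bears one hydrogen, and a double bond joins the two nitrogens. The products are `C/C=C/N` and `NNN`.

Which bonds must change? C8-H8 breaks and C3-H3 breaks. N4-H8 forms and N5-H3 forms. C8-C3 rises to a double bond, and N4-N5 drops to a single bond. The reacting atoms C8, C3, H3, N5, N4 and H8 close a ring of six atoms at the transition state.

What would somebody say who had only these drawings? The forecaster reasoned that the two hydrogens are not alike. It thought the lone pair of the amino group on C8 would make H8 hydride-like, so that H8 should move first, toward N4. H3 was expected to come afterwards as a proton-like transfer to N5. From this the forecaster concluded that N4-H8 would change before N5-H3, and that the path would run in two stages through a single transition state. The forecaster judged that turning a saturated chain into an alkene should cost energy overall, and it inferred that the transition state would be late. The forecaster argued that breaking two carbon-hydrogen bonds of a plain alkyl chain should demand a high barrier.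

Before any of this is tested, two conventions have to be known. For the energies, barriers are counted from the complex of the two partners; unless something else is named they are given in electronic energy, in the gas phase, at B3LYP-D3(BJ)/def2-SVP. For the bonds, by bond order is meant the Wiberg bond order in the IAO basis, by charge the IAO charge.

Now along the path. The place to look is the middle of the stretch, where all four bonds to H3 and H8 can be read side by side. The calculation gives this midpoint as follows: 50% into the stretch of the path in which the bonds change, the electronic energy at B3LYP-D3(BJ)/def2-SVP in the gas phase stands at 48.0 kcal/mol above the complex of the two partners; N4-H8 is 1.19 Å long (bond order 0.61), N5-H3 is 1.46 Å long (0.33), C8-H8 is 1.53 Å long (0.30), C3-H3 is 1.25 Å long (0.60).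

Where does the top lie relative to that point? In the calculation, the transition state lies at 52% of the stretch of the path in which the bonds change. On the position of the transition state: the blind forecast that the transition state would be late does not hold: judged by how far the bond changes have come, the transition state is central.

How do the two transfers compare at the top? By the calculation, at the transition state, N5-H3 is less advanced than N4-H8, and at the transition state, C3-H3 is less advanced than C8-H8. Does that fix a sequence along the whole path? On the sequence: the blind forecast that N4-H8 would change before N5-H3 along the path has the numbers leaning in its favour: they put N4-H8 ahead, though not by enough on every measure for a firm call. On the shape of the path: the forecast that the path would run in two stages does not hold: along the path the bonds change in one stage.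

How high is the climb? For the top of the path the calculation gives a 48.1 kcal/mol barrier in electronic energy above the complex of the two partners at B3LYP-D3(BJ)/def2-SVP in the gas phase. How does a second level count the same climb on the same geometry? There the calculation gives a 57.7 kcal/mol barrier in electronic energy above the complex of the two partners at ωB97M-V/def2-TZVP//B3LYP-D3(BJ)/def2-SVP in the gas phase. On the height: the blind forecast of 45.0 kcal/mol for the barrier in electronic energy above the complex of the two partners at B3LYP-D3(BJ)/def2-SVP in the gas phase came out 3.1 kcal/mol too low.

What remains to be known is where the atoms and the energy stand at the product end of the stretch. There the calculation places the following: 98% into the stretch of the path in which the bonds change, the electronic energy at B3LYP-D3(BJ)/def2-SVP in the gas phase stands at 25.0 kcal/mol above the complex of the two partners; N4-H8 is 1.03 Å long (bond order 0.87), N5-H3 is 1.03 Å long (0.86), C8-H8 is 1.96 Å long (0.05), C3-H3 is 1.92 Å long (0.06).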